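Start with the groups you can read off the drawing: `N[CH:1]=[O:3].C=[CH:9]CCNC>>C=[C:9](CCNC)[CH:1](N)[OH:3]`. What sits at C1? In formamide, C1 carries an amino group and one hydrogen, and a double bond joins it to O3. What sits at C9? In the other molecule, a secondary amine with an open chain, C9 is an alkene carbon: it carries H9, a double bond to a terminal methylene group, and a two-carbon chain that ends in a methylamino group. A carbon-carbon bond forms, a hydrogen-oxygen bond forms, a carbon-hydrogen bond breaks and a carbon-oxygen double bond becomes a single bond: this pattern the step shares with the other members of its class, steps that start from two molecules, all from a public data set, all recomputed at one level. Membership goes by the changing bonds and by which of them share an atom, not by what else the molecules bear; the largest member has 10 non-hydrogen atoms.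

Which atoms do you keep your eye on? Four of them: C1 and O3 of formamide, C9 and H9 of the amine. Which bond does the alkene carbon lose? C9-H9 breaks, and H9 ends up on oxygen, where the new bond O3-H9 forms. Where does C9 find its new partner? At C1: the new bond C1-C9 forms, between the carbonyl carbon and the alkene carbon. And the carbonyl group? C1-O3 drops to a single bond. At the saddle point, C1, O3, H9 and C9 form a ring of four atoms. What is new in the product? C9 bears C1 in place of H9, and C1 bears a hydroxyl group, made of O3 and the former H9, beside its amino group and its hydrogen.

Measured from the separated molecules, the two barriers share one level, B3LYP-D3(BJ)/def2-SVP, which also gave geometries and harmonic frequencies; each gas counts as ideal, 1 atm, 298.15 K; in this class two molecules meet at the saddle point. A free energy of activation holds more than the electronic barrier: the changes in zero-point energy and thermal enthalpy, and the entropy change times minus the temperature. +11.6 kcal/mol: that is the correction of this step, whose barrier is 67.8 kcal/mol in electronic energy and 79.4 kcal/mol in free energy. Two molecules become one unit at the saddle point, so free motion turns into vibration: the entropy term alone comes to +13.6 kcal/mol. 86 of this class's steps give a median correction of +9.3 kcal/mol; their middle four fifths span +7.4 kcal/mol to +10.7 kcal/mol; the step told here lies over that range. The rule to carry over: electronic barrier plus 9.3 kcal/mol gives the barrier in free energy, within 1.9 kcal/mol for at least four in five counted steps. Tried on this step: 67.8 kcal/mol and 9.3 kcal/mol add up to 77.1 kcal/mol; the calculation gives 79.4 kcal/mol: 2.3 kcal/mol off, outside the margin.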